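The ring of `[cH:7]1[cH:8][cH:4][n:5][n:1][cH:3]1` has six atoms, two of them adjacent nitrogens. C3 and C4 each bear one hydrogen, with N1 next to C3 and N5 next to C4. In `[CH2:6]=[CH:2]C(=O)NC` the methylamide group sits on C2, while C6 is an unsubstituted methylene end. The reaction under discussion is `[cH:7]1[cH:8][cH:4][n:5][n:1][cH:3]1.CNC(=O)[CH:2]=[CH2:6]>>CNC(=O)[C@@H:2]1[C@@H:3]2[CH:7]=[CH:8][C@@H:4]([N:5]=[N:1]2)[CH2:6]1`. As drawn, from left to right, this step is a Diels-Alder reaction of an azine with an alkene. Two bonds form, C4-C6 and C3-C2. In the drawn product C6-C2 drops to a single bond, as do C4-N5, N1-C3, C8-C4 and C7-C3, while N5-N1 and C7-C8 each rise to a double bond. The transition state treated here is s-cis: the non-reacting carbonyl group on C2 has its oxygen on the same side of its bond to C2 as the double bond C6-C2.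

From the structures alone, one would weigh the cost to the ring against the help of the amide. The forecaster reasoned that the ring would have to give up its intact conjugation at a real cost. The forecaster argued that the amide would polarise the alkene only moderately, and that this should offer limited help. The forecaster inferred a value for the barrier from these two considerations. The forecaster mistook C6 for the nucleophilic end of the alkene, though the amide makes it the electrophilic end, and C4 for the more electrophilic ring carbon, though C3 and C4 are equivalent by symmetry. The forecaster concluded that C4-C6 would change before C3-C2. The forecaster judged that the transition state would be central. The forecaster reasoned that a single transition state would govern both bonds, and that the path would run in one stage with no intermediate.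

The level is B3LYP-D3(BJ)/def2-SVP in the gas phase and the energies are given in electronic energy, unless something else is named; a barrier is counted from the complex of the two partners. By bond order is meant the Wiberg bond order in the IAO basis, by charge the IAO charge. The atoms to watch along the path are C4 and C6 on one side, C3 and C2 on the other. Near the start of the stretch the calculation has them as follows: at 4% of the stretch of the path in which the bonds change the electronic energy at B3LYP-D3(BJ)/def2-SVP in the gas phase is 12.5 kcal/mol above the complex of the two partners, with C4-C6 at 2.56 Å (bond order 0.06), C3-C2 at 2.67 Å (0.05).

Where does the transition state lie? The transition state lies at 55% of the stretch of the path in which the bonds change. The blind forecast that the transition state would be central holds: judged by how far the bond changes have come at the transition state, 46% on average (under 40% early, over 60% late), the transition state is central; the per cent of the stretch says where it lies on the way, which is another measure.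

How high is the path at that point? The calculation gives a 29.4 kcal/mol barrier in electronic energy above the complex of the two partners at ωB97M-V/def2-TZVP//B3LYP-D3(BJ)/def2-SVP in the gas phase. Beside it stands a 29.4 kcal/mol barrier in electronic energy above the complex of the two partners at B3LYP-D3(BJ)/def2-SVP in the gas phase. The blind forecast of 27.0 kcal/mol for the barrier in electronic energy above the complex of the two partners at B3LYP-D3(BJ)/def2-SVP in the gas phase lies 2.4 kcal/mol under the calculated value.

Do the two new bonds change together or one after the other? C4-C6 reaches half of its change at 54% of the stretch of the path in which the bonds change; C3-C2 reaches half of its change at 61% of that stretch. The blind forecast that C4-C6 would change before C3-C2 along the path has the numbers leaning in its favour: they put C4-C6 ahead, though not by enough on every measure for a firm call.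

Now the profile as a whole. The forecast that the path would run in one stage holds: the path has a single stage.

Back to C4-C6 and C3-C2: at 98% of the stretch of the path in which the bonds change the electronic energy at B3LYP-D3(BJ)/def2-SVP in the gas phase is 6.8 kcal/mol above the complex of the two partners, with C4-C6 at 1.61 Å (bond order 0.92), C3-C2 at 1.72 Å (0.85). The point at 98% of that stretch is not the path's end: its energy stands 4.9 kcal/mol above the minimum at the product end of the path. The step has a reaction energy in electronic energy between the minima at the two ends of the path at B3LYP-D3(BJ)/def2-SVP in the gas phase that comes to 1.9 kcal/mol. For steps of this kind the more reliable ωB97M-V/def2-TZVP puts the reaction energy about 6 kcal/mol lower than B3LYP-D3(BJ)/def2-SVP does, which would make it about -4 kcal/mol for this step. In electronic energy the step is therefore downhill, not uphill.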